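`Br[C@@H:8]1[CH:6]=[CH:7][O:5]1`

Notes to self on a ring that opens. Start with the reactant and with what sits where. The bromine sits on C8, which also carries one hydrogen and is the one saturated carbon in the ring. C8 is bonded to O5 and to C6. C6 and C7 share the ring's double bond, and each of them carries one hydrogen and nothing else. C7 is bonded to O5, so the oxygen links C7 and C8.

Written out, the step is `Br[C@@H:8]1[CH:6]=[CH:7][O:5]1>>Br/[CH:8]=[CH:6]\[CH:7]=[O:5]`.

The reactant's ring holds three carbons and one oxygen, four atoms in all. The product has no ring at all: reading along its chain gives bromine, C8, C6, C7, O5. Each of the three carbons carries one hydrogen on both sides of the arrow, so no hydrogen moves. C8 has four different groups on it in the reactant, which makes it a stereocentre, and that stereocentre is gone in the product. The product as drawn has a defined arrangement instead: the bromine and C7 stand on the same side of the C6-C8 double bond.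

Now the bond changes, read straight off the two drawings. O5-C8 breaks, and it is the one bond lost outright. Nothing new is joined: every other change is a change of order between atoms already bonded. C6-C8 rises to a double bond. C7-C6 drops to a single bond. O5-C7 rises to a double bond, and C7 is then the carbonyl carbon of an aldehyde group. Bookkeeping as drawn: one double bond on the left, two on the right, one ring bond gone.

How high is the barrier to opening this ring?

No structure was relaxed in a solvent: each number there rests on single points at the gas-phase geometries and is set against the gas phase; energies are electronic, at B3LYP-D3(BJ)/def2-SVP, the barrier counted from the minimum at the reactant end of the path; 0.5 kcal/mol or less counts as about the same.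

For this ring opening the calculation finds a barrier of 30.3 kcal/mol in the gas phase.

In the conductor-like model acetonitrile lowers the barrier by 0.8 kcal/mol and toluene lowers it by 0.4 kcal/mol: the second counts as about the same as in the gas phase.

In SMD acetonitrile lowers the barrier by 0.1 kcal/mol and toluene raises it by 0.1 kcal/mol: both count as about the same as in the gas phase.

For acetonitrile SMD leaves the barrier 0.7 kcal/mol above the conductor-like model's, the larger of the two gaps between the models.

By charge is meant the IAO charge.

The labelled atoms are the ring atoms as drawn, C8, C6, C7 and O5, and at them O5-C8 breaks, C6-C8 and O5-C7 rise to double bonds and C7-C6 drops to a single bond.

Signs aside, the labelled atoms bear 0.15 e more charge at the transition state than at the reactant end of the path.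

In every 100 steps computed alike whose labelled atoms bear over 0.10 e more charge, signs aside, at the transition state, acetonitrile in the conductor-like model lowers the barrier in 64, raises it in 15 and leaves it about the same in 21: this step belongs to the 64 with the lower barrier; in SMD acetonitrile leaves this step's barrier about the same.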